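Could you walk me through this step, and tell me what margin to keep on a further one like it?

Here is the step as drawn: `c1cc([C:6]#[CH:7])co1.C1CO[BH:9]O1>>c1cc(/[CH:6]=[CH:7]/[B:9]2OCCO2)co1`.

As drawn, from left to right, this step is a hydroboration of an alkyne by a free monomeric borane, boron and hydrogen adding to one side over four centres.

Take the alkyne side first. In `[CH:7]#[C:6]c1ccoc1`, an ethynyl group sits on a furan ring: C6 is bonded to a ring carbon, and C7 is the end carbon, bearing one hydrogen. The ring carbon attached to C6 is one atom removed from the ring oxygen. On the borane side, `[BH:9]1OCCO1` is a five-membered ring of one boron, two oxygens and two carbons. B9 carries H9 and the two ring oxygens.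

The right-hand side is one molecule, `[CH:7](=[CH:6]\c1ccoc1)/[B:9]1OCCO1`, in which a two-carbon alkene links the furan ring to the boron ring. Two bonds are new there: C7-B9 forms and C6-H9 forms. B9-H9 breaks, with H9 passing from boron to C6. C7-C6, a triple bond in the alkyne, is a double bond in the product. C6 bears the furan ring and the former H9, while C7 bears its hydrogen and B9. Across that double bond, the drawing places B9 and H9 on one side, with the furan ring opposite B9.

Only the level of the energy changes: the geometries are those of B3LYP-D3(BJ)/def2-SVP; the comparison is of electronic energies in the gas phase; each reaction energy is taken between the separate, relaxed molecules of the two sides.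

At B3LYP/def2-SVP this step's reaction energy is -50.8 kcal/mol; at B3LYP-D3(BJ)/def2-SVP it is -54.8 kcal/mol; the shift is -4.0 kcal/mol.

For this class (104 counted steps), the median shift is -5.3 kcal/mol, with eight of ten between -8.0 kcal/mol and -4.2 kcal/mol; this step is among those counted and lies over that span.

On a further step of the class, take 5.3 kcal/mol off its reaction energy at B3LYP/def2-SVP to estimate the one at B3LYP-D3(BJ)/def2-SVP, allowing 2.7 kcal/mol, as far as that span reaches from the median; what the margin covers is the shift's spread among the counted steps, not the error of either level.

For this step the rule yields -50.8 kcal/mol less 5.3 kcal/mol, that is -56.1 kcal/mol, where B3LYP-D3(BJ)/def2-SVP gives -54.8 kcal/mol, a gap of 1.3 kcal/mol, inside the margin; since the margin is the span's longer side, a step beyond the end nearer the median can still lie inside it.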